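Look at `C[N:4]1[NH:8][O:2][CH:1](O)[CH2:3]1` with me and read off what sits where. You have a ring of five atoms as drawn: C1, O2, N8, N4 and C3. C1 carries a hydroxyl group and is bonded to the ring oxygen O2. C3 is a methylene group between C1 and N4. N4 bears a methyl group, and N8 carries a hydrogen and links N4 to O2.

What has to happen to reach `O[CH:1]=[CH2:3]` and `C/[N:4]=[NH+:8]\[O-:2]`? Two bonds break: C3-N4 breaks and C1-O2 breaks. C1-C3 rises to a double bond, which leaves the hydroxyl group on an alkene carbon. N4-N8 rises to a double bond in the other fragment, where the drawing puts a positive formal charge on N8 and a negative one on O2. At the saddle point the reacting atoms form a ring of five atoms.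

Now the open questions. How high is the climb to this saddle point? And how much does that number move when the energy is taken again at other levels on the same optimised structures? Before any energy, the convention: what follows is electronic energy at B3LYP-D3(BJ)/def2-SVP in the gas phase wherever nothing else is named, with each barrier counted from the minimum at the reactant end of the path.

On its own geometries the calculation gives a barrier of 43.1 kcal/mol in electronic energy above the minimum at the reactant end of the path at B3LYP-D3(BJ)/def2-SVP in the gas phase. What do the other three levels say? Taking them one by one, you meet a barrier of 44.0 kcal/mol in electronic energy above the minimum at the reactant end of the path at B3LYP/def2-SVP//B3LYP-D3(BJ)/def2-SVP in the gas phase. Next comes a barrier of 51.8 kcal/mol in electronic energy above the minimum at the reactant end of the path at M06-2X/def2-TZVP//B3LYP-D3(BJ)/def2-SVP in the gas phase. The remaining level returns a barrier of 51.4 kcal/mol in electronic energy above the minimum at the reactant end of the path at ωB97M-V/def2-TZVP//B3LYP-D3(BJ)/def2-SVP in the gas phase.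

The reaction energies get a paragraph of their own. Between ring and fragments there is a reaction energy of 11.2 kcal/mol in electronic energy between the minima at the two ends of the path at B3LYP-D3(BJ)/def2-SVP in the gas phase. In the same order of levels you then find a reaction energy of 8.7 kcal/mol in electronic energy between the minima at the two ends of the path at B3LYP/def2-SVP//B3LYP-D3(BJ)/def2-SVP in the gas phase. After that stands a reaction energy of 18.9 kcal/mol in electronic energy between the minima at the two ends of the path at M06-2X/def2-TZVP//B3LYP-D3(BJ)/def2-SVP in the gas phase. The series closes with a reaction energy of 18.3 kcal/mol in electronic energy between the minima at the two ends of the path at ωB97M-V/def2-TZVP//B3LYP-D3(BJ)/def2-SVP in the gas phase.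

Now the shifts of the barrier, level by level. In electronic energy in the gas phase, the change from B3LYP-D3(BJ)/def2-SVP to B3LYP/def2-SVP//B3LYP-D3(BJ)/def2-SVP moves the barrier, counted from the minimum at the reactant end of the path, by 0.9 kcal/mol, which counts as about the same. In electronic energy in the gas phase, the change from B3LYP-D3(BJ)/def2-SVP to M06-2X/def2-TZVP//B3LYP-D3(BJ)/def2-SVP raises the barrier, counted from the minimum at the reactant end of the path, by 8.7 kcal/mol. In electronic energy in the gas phase, the change from B3LYP-D3(BJ)/def2-SVP to ωB97M-V/def2-TZVP//B3LYP-D3(BJ)/def2-SVP raises the barrier, counted from the minimum at the reactant end of the path, by 8.3 kcal/mol.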